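`C=[C:9]1[C:1](=O)[O:3][C:2]1(C)C`

The bonds that have to be made and broken lie between the labelled atoms C1, O3, C2 and C9 of the reaction `C=[C:9]1[C:1](=O)[O:3][C:2]1(C)C>>C=[C:9]=[C:2](C)C.O=[C:1]=[O:3]`. In this step, as in every member of its class, a carbon-carbon bond breaks, a carbon-oxygen bond breaks, a carbon-carbon single bond becomes a double bond and a carbon-oxygen single bond becomes a double bond; the members are steps that start from one molecule, all from two public data sets and recomputed here. In the steps of one class the same bonds change and the same ones share an atom; the members have at most 9 non-hydrogen atoms. The reactant `C=[C:9]1[C:1](=O)[O:3][C:2]1(C)C` is a four-membered lactone, and its ring consists of C1, O3, C2 and C9. C1 is the carbonyl carbon: it carries a doubly bonded oxygen outside the ring and is singly bonded to the ring oxygen O3 and to C9. C2 is a saturated carbon with two methyl groups, bonded to O3 and to C9. C9 is an unsaturated ring carbon with a double bond to a methylene end outside the ring. In the step, C1-C9 breaks and C2-O3 breaks, which opens the ring at two opposite sides. C2-C9 rises to a double bond and C1-O3 rises to a double bond. At the saddle point the reacting atoms form a ring of four atoms. The products are two separate molecules. One is `C=[C:9]=[C:2](C)C`, an allene in which C9 now bears two double bonds, one to the methylene end and one to C2. The other is carbon dioxide, `O=[C:1]=[O:3]`, in which C1 bears two double bonds to oxygen, one of them to O3. Gas phase, electronic energies, barriers from the minimum at the reactant end of the path; the geometries come from B3LYP-D3(BJ)/def2-SVP. This step's barrier reads 39.8 kcal/mol at B3LYP-D3(BJ)/def2-SVP and 45.0 kcal/mol at ωB97M-V/def2-TZVP, a move by +5.2 kcal/mol. In its class, 99 steps computed alike, the same change comes to +3.8 kcal/mol in the median and to between +1.7 kcal/mol and +5.4 kcal/mol in eight of ten: this step lies inside that span. What to allow for on a next step of this class computed alike: 2.1 kcal/mol around the barrier at B3LYP-D3(BJ)/def2-SVP with the class's median added, as in eight of ten or more of these steps. With nothing added this step's barrier at B3LYP-D3(BJ)/def2-SVP lies 5.2 kcal/mol from the one at ωB97M-V/def2-TZVP; the class's median brings it to 43.6 kcal/mol, which is 1.4 kcal/mol off: within the allowance. This step is itself among the 99 steps counted.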